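`c1coc([CH2:4][C:5][Cl:6])c1`

H4-C5 forms and H4-C4 breaks in the reaction `c1coc([CH2:4][C:5][Cl:6])c1>>c1coc(/[CH:4]=[CH:5]\[Cl:6])c1`. The step drawn here, read from left to right, is a 1,2-shift of hydrogen in a singlet carbene. The molecule on the left is a furan whose ring carbon next to the oxygen carries a methylene group, C4. C4 holds H4 and one further hydrogen, and its remaining bond runs to C5. C5 is the carbene carbon, with two bonds: one to C4 and one to Cl6. The molecule on the right is a furan with a chlorovinyl group at that same ring carbon. H4 passes from C4 to C5: H4-C5 is new on the product side, and H4-C4 is gone. C4-C5 rises to a double bond. In the product, C4 bears the furan ring and one hydrogen, and C5 bears Cl6 and the former H4. The double bond is drawn with Cl6 and the furan ring on the same side. By reaction energy is meant the difference between the reactant and the product, each at its lowest located minimum; the comparison is of electronic energies in the gas phase; one set of geometries, optimised at B3LYP-D3(BJ)/def2-SVP, serves both levels. The reaction energy of this step is -67.2 kcal/mol at B3LYP-D3(BJ)/def2-SVP, -61.6 kcal/mol at ωB97M-V/def2-TZVP; that is a shift of +5.6 kcal/mol. In this class, with 117 steps counted, the shift has its median at +3.7 kcal/mol; +2.6 kcal/mol to +5.4 kcal/mol holds eight of ten; among those counted, this step lies over that span. For a further step in this class, add 3.7 kcal/mol to the value at B3LYP-D3(BJ)/def2-SVP, and the result estimates its reaction energy at ωB97M-V/def2-TZVP, with a margin of 1.7 kcal/mol, that span's farthest reach from its median; the margin tells how well the one level can stand in for the other in this class, not how accurate either is. On this step: -67.2 kcal/mol plus 3.7 kcal/mol gives -63.5 kcal/mol, against -61.6 kcal/mol at ωB97M-V/def2-TZVP, a gap of 1.9 kcal/mol, outside the margin.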